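`Cl[C:5]([CH:2]=[CH2:1])=[CH2:6].c1coc([C:9](c2ccco2)=[S:7])c1`

Two bonds have to be made, C1-C9 and C6-S7, in the reaction `Cl[C:5]([CH:2]=[CH2:1])=[CH2:6].c1coc([C:9](c2ccco2)=[S:7])c1>>Cl[C:5]1=[CH:2][CH2:1][C:9](c2ccco2)(c2ccco2)[S:7][CH2:6]1`; the drawing marks none to be broken. The step drawn here, read from left to right, is a hetero-Diels-Alder reaction of a diene with a thiocarbonyl compound.

The diene is `[CH2:1]=[CH:2][C:5](=[CH2:6])Cl`, a chain of four carbons in the sequence C1, C2, C5, C6, with one double bond between C1 and C2 and another between C5 and C6. C1 and C6 are its two methylene ends, and these are the atoms that take the new bonds. C2 bears one hydrogen and C5 bears the chlorine atom, the sole substituent of the diene, on an inner carbon adjacent to the end C6.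

The thiocarbonyl compound is `[S:7]=[C:9](c1ccco1)c1ccco1`. Its carbon C9 is double-bonded to the sulfur S7 and carries two furan rings, each joined to C9 through the ring carbon adjacent to the ring oxygen. The two furan rings are alike as drawn.

The drawing pairs the atoms in one orientation: C1, the end separated from the chlorine-bearing carbon by C2, is bonded to the carbon C9, and C6, the end adjacent to that carbon, is bonded to the sulfur S7. C1-C2 drops to a single bond, C5-C6 drops to a single bond, and C9-S7 drops to a single bond. C2-C5 rises to a double bond.

The product `Cl[C:5]1=[CH:2][CH2:1][C:9](c2ccco2)(c2ccco2)[S:7][CH2:6]1` holds a new six-membered ring of five carbons and one sulfur. In it C9 is a quaternary carbon bearing both furan rings, S7 and C1, S7 bears two carbons, and the ring double bond carries the chlorine atom at C5.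

Measured from the separated molecules, the two barriers share one level, B3LYP-D3(BJ)/def2-SVP, which also gave geometries and harmonic frequencies; each gas counts as ideal, 1 atm, 298.15 K; in this class two molecules meet at the saddle point. Three terms lead from the electronic barrier to the free energy of activation: zero-point energy, thermal enthalpy, and minus the temperature times the entropy, each as a change. This step shows 7.5 kcal/mol as electronic barrier and 20.9 kcal/mol in free energy, hence a correction of +13.4 kcal/mol. The entropy term alone comes to +13.1 kcal/mol: at the saddle point two molecules move as one unit, and free motion has turned into vibration. 148 of this class's steps give a median correction of +14.7 kcal/mol; their middle four fifths span +13.8 kcal/mol to +15.8 kcal/mol; the step told here lies under that range. An estimate for a further step of the class: its electronic barrier and 14.7 kcal/mol on top, give or take 1.1 kcal/mol; at least four counted steps in five bear that out. The rule's answer for this step is 22.2 kcal/mol, the calculated barrier 20.9 kcal/mol; they part by 1.3 kcal/mol: outside the margin.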